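Here is the reaction on the board today: `C[C:4]#[C:9][C@H:1](c1cc(F)cc(F)c1)[O:6][CH:3]=[CH2:2]>>C[C:4]([CH2:2][CH:3]=[O:6])=[C:9]=[CH:1]c1cc(F)cc(F)c1`.

Imagine you have nothing but those structures, as our forecaster had. The forecaster reasoned that the aryl ring on C1 would take up positive character as the carbon-oxygen bond lengthened, and that this should lower the barrier.

What can you read off the drawing yourself? C1 carries the aryl ring, a hydrogen, O6 and the alkyne carbon C9, and the methyl group sits on C4. One bond forms, C2-C4, and one breaks, O6-C1. Along the same chain of six atoms, C3-O6 rises to a double bond, C2-C3 drops to a single bond, C4-C9 drops from a triple to a double bond and C1-C9 gains double-bond character. The product has an aldehyde at one end and an allene unit at the other.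

As drawn, from left to right, this step is a propargyl Claisen-type [3,3]-sigmatropic rearrangement to an allene.

In the computed transition state, the group on the carbon losing its bond to oxygen is pseudo-axial: seen along the breaking bond, it lies nearer than that carbon's hydrogen to the carbon beyond the oxygen; the pseudo-equatorial arrangement was not computed, so this barrier is that of the pseudo-axial arrangement alone and is not shown to be the reaction's lowest.

Back to the forecaster, then. What about the other groups? The forecaster judged that the two fluorine atoms on the ring would blunt the help from the aryl group, and that their net effect would be small. The forecaster thought the methyl group on C4 would be roughly neutral. The forecaster argued that turning an alkyne into an allene inside a cyclic array would cost some energy at the transition state, so that the step would sit a little above the plain aliphatic case, with the aryl group pulling it back down. The forecaster weighed these items and guessed a free energy barrier from them. And the geometry? The forecaster expected both changing bonds to stand roughly midway between their reactant and product values, and it pictured a central transition state.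

Now you can open the calculation, and you can start with the bond that breaks. How far has it stretched at the saddle point? The optimised structures give an O6-C1 distance of 1.43 Å at the reactant end of the path and an O6-C1 distance of 1.95 Å at the transition state. The forecast of 1.95 Å for O6-C1 was exactly right, which counts as a hit.

Now take the bond that forms. Two numbers frame it: a C2-C4 distance of 1.52 Å at the product end of the path and a C2-C4 distance of 2.44 Å at the transition state. The forecast of 2.25 Å for C2-C4 was 0.19 Å too short.

Next, the energies. How high is the climb, and where does the path end? What follows is free energy (low modes after Grimme, 1 atm) at ωB97M-V/def2-TZVP on geometries from B3LYP-D3(BJ)/def2-SVP in the gas phase wherever nothing else is named, with each barrier counted from the minimum at the reactant end of the path. The step as a whole comes to a -22.1 kcal/mol reaction energy in free energy (low modes after Grimme, 1 atm) between the minima at the two ends of the path at ωB97M-V/def2-TZVP//B3LYP-D3(BJ)/def2-SVP in the gas phase. For the climb itself, the calculation arrives at a barrier of 30.2 kcal/mol in free energy (low modes after Grimme, 1 atm) above the minimum at the reactant end of the path at ωB97M-V/def2-TZVP//B3LYP-D3(BJ)/def2-SVP in the gas phase. The blind forecast of 27.0 kcal/mol for the barrier in free energy (low modes after Grimme, 1 atm) above the minimum at the reactant end of the path at ωB97M-V/def2-TZVP//B3LYP-D3(BJ)/def2-SVP in the gas phase was 3.2 kcal/mol too low. And what lies between the two ends of the path? The path runs in one stage.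

Let us go through the saddle point bond by bond. Bond orders are Wiberg bond orders in the IAO basis and charges are IAO charges, at B3LYP-D3(BJ)/def2-SVP. The two bonds drawn as forming and breaking stand at a bond order of 0.22 for C2-C4 at the transition state and a bond order of 0.40 for O6-C1. On the oxygen side of the array, the calculation has a bond order of 1.38 for C3-O6 and a bond order of 1.56 for C2-C3. On the alkyne side, you find a bond order of 1.33 for C1-C9 and a bond order of 2.46 for C9-C4.

What do the charges add? Look at the oxygen, and compare its two values: O6 with a charge of -0.33 e at the reactant end of the path and O6 with a charge of -0.42 e at the transition state. Now read the vinyl end of the chain as a pair: C2 with a charge of -0.36 e at the reactant end of the path and C2 with a charge of -0.32 e at the transition state.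

How far has each bond come, then? C2-C4 has covered 22% of the way to its product bond order. O6-C1 has covered 57% of the way to its product bond order. On average the two forming and breaking bonds stand at 40% of their change in bond order.

That brings you to the position of the saddle point along the path: the blind forecast that the transition state would be central does not hold: the saddle point is early.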